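I start from the drawing, `C/[CH:9]=[C:1](/C)[C@H:4](O)[CH:5]=O`. C4 carries a hydroxyl group and the aldehyde carbon C5. C4 is also joined to C1. C1 bears a methyl group and is double-bonded to C9. C9 bears a methyl group and a hydrogen. That is an allyl unit, C4, C1, C9, with a formyl group hanging on one end.

Now the product, `C[C@@H:9]([CH:5]=O)/[C:1](C)=[CH:4]\O`. The formyl carbon C5 sits on C9. C4 keeps its hydroxyl group and is now double-bonded to C1. I read off the changes one at a time. C5-C9 forms. C4-C5 breaks. C4-C1 rises to a double bond. C1-C9 drops to a single bond. The formyl group has moved from one end of the allyl unit to the other, and the double bond has moved the opposite way.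

At the saddle point the reacting atoms C4, C1, C9 and C5 form a ring of four atoms. I commit to that picture and move on.

What does this migration cost? How does the energy of the product end stand against the reactant end? And how does the number for the barrier differ when other levels are evaluated as single points on the same set of optimised structures?

I need a convention: the level is B3LYP-D3(BJ)/def2-SVP in the gas phase and the energies are given in electronic energy, unless something else is named; a barrier is counted from the minimum at the reactant end of the path. For the climb, the calculation finds a 51.3 kcal/mol barrier in electronic energy above the minimum at the reactant end of the path at B3LYP-D3(BJ)/def2-SVP in the gas phase. Across the step it yields a reaction energy of -2.2 kcal/mol in electronic energy between the minima at the two ends of the path at B3LYP-D3(BJ)/def2-SVP in the gas phase.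

Next level by name. Here I get a 52.7 kcal/mol barrier in electronic energy above the minimum at the reactant end of the path at M06-2X/def2-TZVP//B3LYP-D3(BJ)/def2-SVP in the gas phase. As for the shift, going from B3LYP-D3(BJ)/def2-SVP to M06-2X/def2-TZVP//B3LYP-D3(BJ)/def2-SVP, in electronic energy in the gas phase, raises the barrier, counted from the minimum at the reactant end of the path, by 1.4 kcal/mol. The two ends are separated by a reaction energy of -1.8 kcal/mol in electronic energy between the minima at the two ends of the path at M06-2X/def2-TZVP//B3LYP-D3(BJ)/def2-SVP in the gas phase.

Then the third level. The computed result is a 54.9 kcal/mol barrier in electronic energy above the minimum at the reactant end of the path at ωB97M-V/def2-TZVP//B3LYP-D3(BJ)/def2-SVP in the gas phase. Between the ends it has a reaction energy of -1.7 kcal/mol in electronic energy between the minima at the two ends of the path at ωB97M-V/def2-TZVP//B3LYP-D3(BJ)/def2-SVP in the gas phase. Against the geometry's own level, going from B3LYP-D3(BJ)/def2-SVP to ωB97M-V/def2-TZVP//B3LYP-D3(BJ)/def2-SVP, in electronic energy in the gas phase, raises the barrier, counted from the minimum at the reactant end of the path, by 3.7 kcal/mol.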